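The reactant `CC1=C(C)C(=O)C(=O)N1` is a five-membered ring that holds a nitrogen atom, two neighbouring carbonyl carbons and one carbon-carbon double bond. With labels it is written `C[C:9]1=[C:7](C)N[C:5](=O)[C:6]1=O`. C5 is the carbonyl carbon bonded to the nitrogen, and C6 is the carbonyl carbon next to it. C6 is bonded to C9, and C9 carries a methyl group. C7 also carries a methyl group, is joined to C9 by the ring's double bond, and is bonded to the nitrogen. The nitrogen therefore links C5 and C7 in the reactant already.

The product `C[C:9](=[C:6]=O)[C@@:7]1(C)N[C:5]1=O` keeps that link. A new bond C5-C7 forms, so that C5, C7 and the nitrogen make a three-membered ring in which C5 still bears its oxygen. The bond C5-C6 breaks, and the five-membered ring is opened by it. C6 stays attached to C9 alone and to its oxygen; C6-C9 rises to a double bond, which gives a ketene unit at the side of the small ring. C7-C9 drops to a single bond, and C7 becomes a carbon with four different neighbours. The four reacting atoms C5, C6, C9 and C7 form a ring of four atoms at the transition state.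

The drawn structures leave several matters open. How high is the energy along the way from one ring to the other? Where on the path does the transition state lie? How do the making of C5-C7 and the loss of C5-C6 stand to one another there? Does the path pass through one stage or through several?

Two conventions are needed for the answers. For the energies, what follows is electronic energy at B3LYP-D3(BJ)/def2-SVP in the gas phase wherever nothing else is named, with each barrier counted from the minimum at the reactant end of the path. For the bonds, by bond order is meant the Wiberg bond order in the IAO basis.

The place to look in the reactant part of the path is the pair of bonds at C5, the carbon that changes its partner. The calculation finds that at 25% of the stretch of the path in which the bonds change the electronic energy at B3LYP-D3(BJ)/def2-SVP in the gas phase is 56.0 kcal/mol above the minimum at the reactant end of the path, with C5-C7 at 2.16 Å (bond order 0.04), C5-C6 at 2.02 Å (0.59).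

The next thing to look at is the same pair of distances at the top of the profile, where C5 stands between C6 and C7. As to its position, the transition state comes at 52% of the stretch of the path in which the bonds change. In the computed path, at 52% of the stretch of the path in which the bonds change the electronic energy at B3LYP-D3(BJ)/def2-SVP in the gas phase is 85.8 kcal/mol above the minimum at the reactant end of the path, with C5-C7 at 1.99 Å (bond order 0.40), C5-C6 at 2.39 Å (0.17).

On the question of how the two bonds stand to one another, at the transition state, C5-C7 is less advanced than C5-C6. Each bond also has its own mark on the path: C5-C6 reaches half of its change at 37% of the stretch of the path in which the bonds change, and C5-C7 reaches half of its change at 56% of that stretch. For the character of the saddle point as a whole, judged by how far the bond changes have come, the transition state is late. Regarding the form of the profile, the path runs in one stage.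

What remains is the height of the step itself. The geometry's own level yields a barrier of 85.8 kcal/mol in electronic energy above the minimum at the reactant end of the path at B3LYP-D3(BJ)/def2-SVP in the gas phase. A single-point evaluation on the same structures yields a barrier of 88.3 kcal/mol in electronic energy above the minimum at the reactant end of the path at ωB97M-V/def2-TZVP//B3LYP-D3(BJ)/def2-SVP in the gas phase.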